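Notes on one step, for later me: `C[C:5](Cl)=[CH2:8].C1CCC([C:6](=[O:3])[O:2][OH:10])C1>>C[C@:5]1(Cl)[CH2:8][O:10]1.C1CCC([C:6]([OH:3])=[O:2])C1`.

As drawn, from left to right, this step is an epoxidation of an alkene by a peracid (the Prilezhaev reaction).

Partner A is `[CH2:8]=[C:5](C)Cl`, which bears C5 and C8, and partner B is `[O:3]=[C:6]([O:2][OH:10])C1CCCC1`, which bears H10, O2, O3, C6 and O10.

The forecaster reasoned that the methyl group on C5 would help the attack on the alkene and that the chlorine on C5 would make it a poorer nucleophile. It judged that the chlorine would outweigh the methyl.

Before going on, what the drawing itself gives. C5 carries the methyl group and the chlorine, and C8 is the methylene end. In the other molecule the chain runs from C6 through O2 to O10, and O10 holds H10. O3 is the carbonyl oxygen on C6. That molecule also carries a five-membered carbon ring. As drawn, C8-O10, C5-O10 and H10-O3 form, while O10-H10 and O10-O2 break.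

The forecaster expected the chlorine to raise the barrier against a simple alkyl-substituted alkene. It reasoned that counting from separated molecules would add a penalty for bringing the two together. The forecaster reasoned that the oxygen transfer to C5 and C8 would be the main motion, and that the proton would still sit mostly on O10. It expected O10-H10 to be only slightly stretched, and it expected H10-O3 to be a contact still developing. The forecaster reasoned that the poorer alkene would push the transition state toward product along the forming carbon-oxygen bonds, while it thought the proton would stay far from transferred. It concluded that the transition state would be central overall.

Now the calculation, starting with the energies. What follows is free energy (harmonic, 1 atm) at ωB97M-V/def2-TZVP on geometries from B3LYP-D3(BJ)/def2-SVP in the gas phase, with each barrier counted from the separated molecules, wherever nothing else is named.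

Two heights belong to this saddle point. One is a barrier that comes to 14.2 kcal/mol in electronic energy above the separated molecules at B3LYP-D3(BJ)/def2-SVP in the gas phase. The other is a barrier that comes to 38.0 kcal/mol in free energy (harmonic, 1 atm) above the separated molecules at ωB97M-V/def2-TZVP//B3LYP-D3(BJ)/def2-SVP in the gas phase. The blind forecast of 30.0 kcal/mol for the barrier in free energy (harmonic, 1 atm) above the separated molecules at ωB97M-V/def2-TZVP//B3LYP-D3(BJ)/def2-SVP in the gas phase turned out 8.0 kcal/mol too low. Over the whole step the calculation has a -47.7 kcal/mol reaction energy in free energy (harmonic, 1 atm) between the separate, relaxed molecules of the two sides at ωB97M-V/def2-TZVP//B3LYP-D3(BJ)/def2-SVP in the gas phase.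

Next, the price of getting the two partners into shape. The electronic distortion energy of partner B at B3LYP-D3(BJ)/def2-SVP in the gas phase, 28.6 kcal/mol, is larger than that of partner A, 2.6 kcal/mol. Against that cost stands an electronic interaction energy of -17.1 kcal/mol between the two distorted partners at the transition state at B3LYP-D3(BJ)/def2-SVP in the gas phase. Which orbital pair lies closer? The gap from the HOMO of partner B to the LUMO of partner A at B3LYP-D3(BJ)/def2-SVP, 7.7 eV, is larger than the gap from the HOMO of partner A to the LUMO of partner B at B3LYP-D3(BJ)/def2-SVP, 6.6 eV.

Now where the electrons go. Charges are IAO charges and bond orders are Wiberg bond orders in the IAO basis, at B3LYP-D3(BJ)/def2-SVP. Partner A has given up 0.34 e of charge at the transition state, and partner B has taken up 0.34 e of charge at the transition state. On O2 the path runs from -0.16 e on O2 at the reactant end of the path to -0.34 e on O2 at the transition state. On C8 it runs from -0.32 e on C8 at the reactant end of the path to -0.18 e on C8 at the transition state.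

Then the geometry, and the proton goes on the page here. The optimised structure has H10-O3 measuring 1.61 Å. The forecast of 1.60 Å for H10-O3 turned out 0.01 Å too short, which counts as a hit.

The bond that the proton leaves runs from O10-H10 measuring 0.99 Å at the reactant end of the path to O10-H10 measuring 1.02 Å at the transition state. The forecast of 1.02 Å for O10-H10 turned out exactly right, which counts as a hit.

For the oxygen-oxygen link the path runs from O10-O2 measuring 1.43 Å at the reactant end of the path to O10-O2 measuring 1.87 Å at the transition state. On the carbon side, C8-O10 at the transition state, 1.89 Å, is shorter than C5-O10, 2.26 Å. The product end has C8-O10 measuring 1.45 Å at the product end of the path and C5-O10 measuring 1.41 Å.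

Bond orders tell the same region in another language. The bond order of C8-O10 at the transition state, 0.43, is larger than that of C5-O10, 0.21, and the bond order of O10-O2 at the transition state, 0.48, is smaller than that of O10-H10, 0.70. Between the alkene carbons stands C8-C5 with a bond order of 1.46 at the transition state. Around C6 the calculation has O2-C6 with a bond order of 1.34 and C6-O3 with a bond order of 1.56.

How far has each bond come? C8-O10 stands at 47% of its change in bond order, and O10-O2 stands at 51% of its change in bond order. C5-O10 stands at 22% of its change in bond order. For the proton, H10-O3 stands at 13% of its change in bond order, and O10-H10 stands at 11% of its change in bond order. Along the path the bonds change in one stage, with a synchronicity of 0.65 at the transition state. The several forming and breaking bonds have made 29% of their change in bond order on average at the transition state. The blind forecast that the transition state would be central does not hold: the transition state is early.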